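Two bonds have to be made in this step, `CC1(C)CC(=O)[N-:4][N+:2]1=[CH2:1].C/[CH:7]=[N:6]/C>>CC1(C)CC(=O)[N:4]2[N:2]1[CH2:1][N:6](C)[C@@H:7]2C`: C1-N6 and N4-C7. C1 is the methylene carbon on N2, and N4 is the ring nitrogen beside the carbonyl group. N6 and C7 are the nitrogen and carbon of the imine. C1-N2 drops to a single bond, and N6-C7 drops to a single bond. The formal charges on N2 and N4 are gone in the product, which is a bicycle of two five-membered rings.

As drawn, from left to right, this step is a 1,3-dipolar cycloaddition of an azomethine imine to an imine.

The saddle point in this calculation has the exo shape. A synthetic chemist now wants to know how high that saddle point stands. Which kind of energy is being quoted when somebody names its height? And how far apart do the different kinds of energy lie for this one structure?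

One convention comes first: unless the sentence names something else, read every energy as electronic energy at ωB97M-V/def2-TZVP on geometries from B3LYP-D3(BJ)/def2-SVP in the gas phase and every barrier as measured from the separated molecules. On that footing, the step has a barrier that comes to 10.3 kcal/mol in electronic energy above the separated molecules at ωB97M-V/def2-TZVP//B3LYP-D3(BJ)/def2-SVP in the gas phase.

The vibrations of the molecules are the next thing to bring in. With zero-point energy counted, the same saddle point carries a barrier that comes to 12.4 kcal/mol in electronic energy with zero-point energy above the separated molecules at ωB97M-V/def2-TZVP//B3LYP-D3(BJ)/def2-SVP in the gas phase. Going from electronic energy to electronic energy with zero-point energy at B3LYP-D3(BJ)/def2-SVP in the gas phase raises the barrier, counted from the separated molecules, by 2.1 kcal/mol.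

The enthalpy of activation is the heat that has to be put in at constant pressure to carry the starting molecules to the saddle point. For this step the calculation arrives at a barrier that comes to 11.7 kcal/mol in enthalpy above the separated molecules at ωB97M-V/def2-TZVP//B3LYP-D3(BJ)/def2-SVP in the gas phase. Going from electronic energy to enthalpy at B3LYP-D3(BJ)/def2-SVP in the gas phase raises the barrier, counted from the separated molecules, by 1.4 kcal/mol.

Free energy is the kind that a chemist planning a reaction tends to ask for. Here the step has a barrier that comes to 25.9 kcal/mol in free energy (harmonic, 1 atm) above the separated molecules at ωB97M-V/def2-TZVP//B3LYP-D3(BJ)/def2-SVP in the gas phase. Going from electronic energy to free energy (harmonic, 1 atm) at B3LYP-D3(BJ)/def2-SVP in the gas phase raises the barrier, counted from the separated molecules, by 15.6 kcal/mol.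

Two switches remain, and the first is the treatment of the low modes. With the low modes handled after Grimme, the saddle point stands at a barrier that comes to 26.0 kcal/mol in free energy (low modes after Grimme, 1 atm) above the separated molecules at ωB97M-V/def2-TZVP//B3LYP-D3(BJ)/def2-SVP in the gas phase.

The second switch is the standard state. The harmonic treatment then comes out as a barrier that comes to 24.0 kcal/mol in free energy (harmonic, 1 M) above the separated molecules at ωB97M-V/def2-TZVP//B3LYP-D3(BJ)/def2-SVP in the gas phase. The Grimme treatment comes out as a barrier that comes to 24.1 kcal/mol in free energy (low modes after Grimme, 1 M) above the separated molecules at ωB97M-V/def2-TZVP//B3LYP-D3(BJ)/def2-SVP in the gas phase.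

Where does the step lead once both new bonds stand? The cheaper level finds a reaction energy of -20.5 kcal/mol in electronic energy between the minima at the two ends of the path at B3LYP-D3(BJ)/def2-SVP in the gas phase. The step has a reaction energy of -23.3 kcal/mol in electronic energy between the minima at the two ends of the path at ωB97M-V/def2-TZVP//B3LYP-D3(BJ)/def2-SVP in the gas phase.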